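`CC(C)[C:2]#[N+:1][O-:9].CO[C:6]#[CH:7]>>CO[c:6]1[o:9][n:1][c:2](C(C)C)[cH:7]1`

`CC(C)[C:2]#[N+:1][O-:9].C1CC1[C:6]#[CH:7]>>CC(C)[c:2]1[n:1][o:9][c:6](C2CC2)[cH:7]1`

Read from left to right, both reactions drawn here are of one class: each is a 1,3-dipolar cycloaddition of a nitrile oxide to an alkyne.

The single change between the two reactions lies on the alkyne: the methoxy member carries a methoxy group on C6, and the cyclopropyl member carries a cyclopropyl group there. In the methoxy member the oxygen of that group is bonded directly to C6; in the cyclopropyl member a carbon of the three-membered ring is. The nitrile oxide is the same molecule in both: C2 bears an isopropyl group and is triple-bonded to N1, which carries a formal positive charge, and N1 is bonded to O9, which carries a formal negative charge. The alkyne is terminal, with C6 triple-bonded to C7 and C7 bearing one hydrogen. In both members two new bonds form, C2-C7 and O9-C6, and no bond is drawn as breaking. The triple bonds C2-N1 and C7-C6 each become bonds of a ring. C6 is one of the atoms that gains a bond, so the varied group sits directly on a reacting atom. Each product is an isoxazole, a five-membered ring of O9, N1, C2, C7 and C6 in which O9 stays bonded to N1. C2 keeps the isopropyl group, C7 its hydrogen, and C6 the group that names the member.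

No lower barrier is named where the two lie within 1.0 kcal/mol; the two barriers have the same kind of zero: the separated molecules; the kind of energy and the medium stay the same throughout: electronic energy, in the gas phase; one set of geometries, from B3LYP-D3(BJ)/def2-SVP, serves both levels. The barriers at B3LYP/def2-SVP are 13.2 kcal/mol for the methoxy member and 15.5 kcal/mol for the cyclopropyl member, a gap of 2.3 kcal/mol with the methoxy member as the lower. The methoxy member's barrier stands at 7.8 kcal/mol and the cyclopropyl member's at 10.1 kcal/mol at B3LYP-D3(BJ)/def2-SVP; between the two lies a gap of 2.3 kcal/mol, the methoxy member being the lower. With the change of level the methoxy member's barrier moves by -5.4 kcal/mol and the cyclopropyl member's by -5.4 kcal/mol; the gap, the cyclopropyl member's barrier less the methoxy member's, stays at +2.3 kcal/mol: unchanged to the tenth. Taking the counted pairs of the class together, 342 pairs of 234 reactions, by size, the median move is 6.2 kcal/mol for a barrier and 0.4 kcal/mol for a gap, and eight gaps of ten move by 1.0 kcal/mol or less; the order that is called at B3LYP/def2-SVP, in 188 pairs, stands at B3LYP-D3(BJ)/def2-SVP in 162, is turned round in none and is too close to call in 26; this pair is among those counted. Should a further pair of this class come up, what the gap is at B3LYP/def2-SVP serves as the estimate at B3LYP-D3(BJ)/def2-SVP, and eight of ten stay within 1.0 kcal/mol of that; the barriers themselves move at least twice as far: 6.2 kcal/mol in the median against 0.4 kcal/mol; these numbers leave aside how near either level comes to the truth. For this pair the gap's move is 0.0 kcal/mol: within the 1.0 kcal/mol that covers eight cases of ten; the pair's order holds: the methoxy member has the lower barrier at B3LYP/def2-SVP and at B3LYP-D3(BJ)/def2-SVP.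

How often such an estimate holds was counted on some computed cases of the class; for further cases it may hold less often.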